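The first thought on seeing the structures is of atoms trading partners in `C=[C:1](C)[N:7](C)C.N[CH2:6]N>>C=[C:1](C)[CH:6](N)N.C[NH:7]C`. Four bonds change: C6-C1 and H6-N7 form, while C6-H6 and N7-C1 break. C6 bears two amino groups, C1 bears a methyl group and a methylene end, and N7 bears two methyl groups. Of the two molecules, partner A is `N[CH2:6]N`, which bears H6 and C6, and partner B is `C=[C:1](C)[N:7](C)C`, which bears C1 and N7. The reacting atoms form a ring of four atoms at the transition state.

The forecaster pictured a single exchange with no intermediate. It reasoned that this cyclic arrangement was symmetry-disfavoured for an exchange of two sigma bonds. The forecaster argued that the in-plane orbitals could not all overlap constructively at once. The two amino groups on C6 were thought to offer scant help. The forecaster judged N7 a poor acceptor of a hydride. It reasoned that a proton-like transfer to N7 would leave on C6 a carbanion that the amino groups would not stabilize. The forecaster concluded that both polar routes would be uphill and that the transition state would be homolytic in character. Donation from N7 into the alkene was expected to strengthen the C1-N7 bond. The forecaster inferred a figure for the barrier from these arguments. It judged the trade of a carbon-nitrogen and a carbon-hydrogen bond for a carbon-carbon and a nitrogen-hydrogen bond to be roughly a wash. The transition state should therefore sit near the middle of the path. At that point the new C6-C1 bond should still be long, and the breaking C6-H6 bond should be stretched.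

The optimised saddle point carries a single imaginary frequency of 875i cm-1. C6-H6 makes up 87% of the stretching of the four forming and breaking bonds in the imaginary mode, and H6-N7 makes up 12% of the stretching of the four forming and breaking bonds in the imaginary mode. Turning to the carbon-carbon contact, the path ends with C6-C1 measuring 1.52 Å at the product end of the path, and the saddle point has C6-C1 measuring 2.54 Å at the transition state. The forecast of 2.10 Å for C6-C1 is 0.44 Å shorter than the calculated value. The departing hydrogen comes next: the path starts with C6-H6 measuring 1.11 Å at the reactant end of the path and reaches C6-H6 measuring 1.77 Å at the transition state. For this same bond, the forecast of 1.35 Å for C6-H6 is 0.42 Å shorter than the calculated value. The nitrogen side of the ring shows H6-N7 measuring 1.09 Å, beside H6-N7 measuring 1.02 Å at the product end of the path. The remaining bond of the ring goes from N7-C1 measuring 1.40 Å at the reactant end of the path to N7-C1 measuring 1.50 Å at the transition state.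

Lengths alone leave open how far each bond has changed, and bond orders address that question: charges are IAO charges and bond orders are Wiberg bond orders in the IAO basis, at B3LYP-D3(BJ)/def2-SVP. In the ring, the bond order of C6-C1 at the transition state, 0.20, is smaller than that of H6-N7, 0.67, and the bond order of N7-C1 at the transition state, 0.91, is larger than that of C6-H6, 0.13. On the carbon side, C6-H6 has covered 86% of the way to its product bond order at the transition state, while C6-C1 has covered 20% of the way to its product bond order. On the nitrogen side, H6-N7 has covered 76% of the way to its product bond order, while N7-C1 has covered 20% of the way to its product bond order. The four forming and breaking bonds have made 51% of their change in bond order on average, with a synchronicity of 0.60 at the transition state. The blind forecast that the transition state would be central holds: the transition state is central.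

The energy of this structure remains. Throughout, barriers are counted from the separated molecules; unless something else is named they are given in electronic energy, in the gas phase, at ωB97M-V/def2-TZVP//B3LYP-D3(BJ)/def2-SVP. Bending the two molecules into their saddle-point shapes has a price, and the electronic distortion energy of partner A at B3LYP-D3(BJ)/def2-SVP in the gas phase, 83.1 kcal/mol, is larger than that of partner B, 11.0 kcal/mol. Against that price stands an electronic interaction energy of -20.3 kcal/mol between the two distorted partners at the transition state at B3LYP-D3(BJ)/def2-SVP in the gas phase. Among the frontier orbitals, the gap from the HOMO of partner A to the LUMO of partner B at B3LYP-D3(BJ)/def2-SVP, 7.4 eV, is larger than the gap from the HOMO of partner B to the LUMO of partner A at B3LYP-D3(BJ)/def2-SVP, 6.6 eV. Between the two sides of the equation lies a reaction energy in electronic energy between the separate, relaxed molecules of the two sides at ωB97M-V/def2-TZVP//B3LYP-D3(BJ)/def2-SVP in the gas phase that comes to -0.8 kcal/mol. For the climb itself, the geometry's own method yields a barrier in electronic energy above the separated molecules at B3LYP-D3(BJ)/def2-SVP in the gas phase that comes to 73.7 kcal/mol. The reference figure is a barrier in electronic energy above the separated molecules at ωB97M-V/def2-TZVP//B3LYP-D3(BJ)/def2-SVP in the gas phase that comes to 77.7 kcal/mol. The blind forecast of 62.0 kcal/mol for the barrier in electronic energy above the separated molecules at ωB97M-V/def2-TZVP//B3LYP-D3(BJ)/def2-SVP in the gas phase lies 15.7 kcal/mol under the calculated value.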